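The question is which two new bonds `CC(C)/C=[S+]/[O-]` makes to the alkyne `CC#CCCC` on each of two rival paths, and how high the barrier of each path is.

Start with the labelled partners, `CC(C)/[CH:8]=[S+:6]/[O-:9]` and `CCC[C:7]#[C:3]C`. In the first, C8 carries an isopropyl group and one hydrogen and is doubly bonded to S6. S6 in turn carries O9, drawn with a formal negative charge against the formal positive charge on S6. The two ends of this three-atom unit are C8 and O9, with S6 between them. In the second partner, C3 and C7 are the two ends of the triple bond. C3 carries a methyl group and C7 carries a propyl chain.

Two orientations are open. On path 1, C8-C3 and O9-C7 form. The product is `CCC[C:7]1=[C:3](C)[C@H:8](C(C)C)[S:6][O:9]1`. On path 2, C8-C7 and O9-C3 form. The product is `CCC[C:7]1=[C:3](C)[O:9][S:6][C@@H:8]1C(C)C`. On both paths two bonds form, and the drawn ring has five atoms: C8, S6, O9 and the two alkyne carbons. On both paths C3-C7 drops to a double bond and C8-S6 drops to a single bond. The two products differ in one thing: path 1 bonds the methyl-bearing carbon to C8, and path 2 bonds the propyl-bearing carbon to C8.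

The forecaster judged that the two alkyne carbons would be nearly equivalent electronically. The forecaster reasoned that a propyl and a methyl group would differ little as donors. The forecaster expected that the isopropyl group on C8 would be forced toward the substituent on its alkyne partner. The forecaster thought that the propyl chain on C7 would have the greater reach, and that the small oxygen end would tolerate either group. The forecaster expected that path 1 would have the lower barrier.

What follows is electronic energy at ωB97M-V/def2-TZVP on geometries from B3LYP-D3(BJ)/def2-SVP in the gas phase wherever nothing else is named, with each barrier counted from the complex of the two partners. On the two barriers, the blind forecast that path 1 would have the lower barrier does not hold: the barrier in electronic energy above the complex of the two partners at ωB97M-V/def2-TZVP//B3LYP-D3(BJ)/def2-SVP in the gas phase on path 1, 27.2 kcal/mol, and that on path 2, 27.0 kcal/mol, are about the same.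

What do the two transition states look like? At each one the reacting atoms form a ring of five atoms. Bond orders are Wiberg bond orders in the IAO basis and charges are IAO charges, at B3LYP-D3(BJ)/def2-SVP. Path 1 shows 2.23 Å for C8-C3 and 2.19 Å for O9-C7 at the transition state of path 1. Path 2 shows 2.22 Å for C8-C7 and 2.20 Å for O9-C3 at the transition state of path 2. The transition state is early in both paths.

The alkyne carbons come next. In path 1, where C3 meets C8, the calculation finds a charge of -0.10 e on C3 at the transition state of path 1 and a charge of 0.04 e on C7. In path 2, where C7 meets C8, the optimised structure has a charge of -0.11 e on C7 at the transition state of path 2 and a charge of 0.04 e on C3. For the two ends of the other partner, the two paths are about the same in the charge on C8 and the charge on O9, all at the transition state.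

Set side by side, the barrier in electronic energy above the complex of the two partners at ωB97M-V/def2-TZVP//B3LYP-D3(BJ)/def2-SVP in the gas phase of path 2 and that of path 1 lie 0.2 kcal/mol apart, which counts as about the same. Path 2 and path 1 lie too close to name a winner.

Each path ends in its closed ring, and the reaction energy in electronic energy between the minima at the two ends of the path at ωB97M-V/def2-TZVP//B3LYP-D3(BJ)/def2-SVP in the gas phase on path 2, -45.1 kcal/mol, is higher than that on path 1, -48.0 kcal/mol.

A second set of barriers stands beside these. The calculation also gives a 20.7 kcal/mol barrier in electronic energy above the complex of the two partners at B3LYP-D3(BJ)/def2-SVP in the gas phase on path 1. Path 2 has a 20.1 kcal/mol barrier in electronic energy above the complex of the two partners at B3LYP-D3(BJ)/def2-SVP in the gas phase on path 2.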